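`CO[C:5]([CH-:6][N+:8]#[C:1]C)=[C:9](C)[CH3:3]`

How far, and which way, is the barrier of a step like this one corrected, and what margin do I keep on a further one?

Start with the atoms that react. C1 carries a methyl group and is joined by a triple bond to N8, which bears the positive charge. N8 is bonded to C6, a carbon with one hydrogen and the negative charge. C6 is attached to C5, which bears a methoxy group and a double bond to C9. C9 carries two methyl groups, and one of them, with C3 as its carbon, holds H3. As drawn, the reaction is `CO[C:5]([CH-:6][N+:8]#[C:1]C)=[C:9](C)[CH3:3]>>CO/[C:5](=[CH:6]/[N:8]=[CH:1]/C)[C:9](C)=[CH2:3]`.

As drawn, from left to right, this step is a [1,6] shift of hydrogen from a methyl group, cis to the dipole on the far carbon of the vinyl group, to the nitrile carbon of a C-vinyl nitrile ylide, giving a 2-azatriene.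

The H3-C3 bond breaks and the H3-C1 bond forms. C3-C9 rises to a double bond, C5-C6 rises to a double bond, and C9-C5 drops to a single bond. In the product, which carries no formal charge, C3 is a methylene end on C9, and C1 bears the former H3, its methyl group and a double bond to N8.

Measured from the reactant at its lowest located minimum, the two barriers share one level, B3LYP-D3(BJ)/def2-SVP in the gas phase, which also gave geometries and harmonic frequencies; in this class one molecule passes through the saddle point. The energy that vibrations keep at absolute zero, the zero-point energy, differs between starting point and saddle point: that difference is added to the electronic barrier. A correction of -2.0 kcal/mol leads from this step's barrier of 13.3 kcal/mol in electronic energy to 11.3 kcal/mol with zero-point energy. 166 steps of the class are counted: their median correction is -2.2 kcal/mol, and four of five run from -2.5 kcal/mol to -2.0 kcal/mol; this step's correction lies at the upper end of that range. Expect a further step's barrier with zero-point energy to be its electronic barrier less 2.2 kcal/mol, with a margin of 0.3 kcal/mol, as in at least four of five counted steps of the class. For this step the median correction gives 11.1 kcal/mol, the computed barrier 11.3 kcal/mol: a gap of 0.2 kcal/mol, inside the margin.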